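Let us begin with what stands on the board. We have `c1ccc([C:3]#[N+:2][S-:8])cc1`, a chain of three atoms with the phenyl group on C3, N2 in the middle and S8 bare at the other end. Next to it we draw `C/[CH:9]=[CH:5]/OC(F)(F)F`. Here C5 carries the trifluoromethoxy group, C9 carries the methyl group, and a double bond joins the two.

The two molecules can meet in two ways, and two bonds form on each path. One way is drawn as `c1ccc([C:3]#[N+:2][S-:8])cc1.C/[CH:9]=[CH:5]/OC(F)(F)F>>C[C@H:9]1[C:3](c2ccccc2)=[N:2][S:8][C@@H:5]1OC(F)(F)F`. Here C3-C9 forms and S8-C5 forms, giving `C[C@H:9]1[C:3](c2ccccc2)=[N:2][S:8][C@@H:5]1OC(F)(F)F`. C5 with its trifluoromethoxy group ends up next to S8, and C9 with its methyl group ends up next to C3 with its phenyl group. We call this the trifluoromethoxy-bearing carbon at sulfur path.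

The other way is drawn as `c1ccc([C:3]#[N+:2][S-:8])cc1.C/[CH:9]=[CH:5]/OC(F)(F)F>>C[C@H:9]1[S:8][N:2]=[C:3](c2ccccc2)[C@@H:5]1OC(F)(F)F`. Here C3-C5 forms and S8-C9 forms, giving `C[C@H:9]1[S:8][N:2]=[C:3](c2ccccc2)[C@@H:5]1OC(F)(F)F`. Now the trifluoromethoxy group stands on the ring carbon next to C3, and the methyl group stands on the ring carbon next to S8. We call this the trifluoromethoxy-bearing carbon at carbon path. Each product is a ring of five atoms, and on both paths C5-C9 drops to a single bond and N2-C3 drops from a triple to a double bond.

What might one foresee from these drawings alone? The forecaster reasoned that the oxygen on C5 would still donate into the double bond. It thought that the three fluorines would blunt that donation. The forecaster expected that the filled orbital of the alkene would be largest on C9. It reasoned that the empty orbital of the partner would be concentrated on C3. The best orbital match should then join C3 to C9 and leave S8 for C5. The forecaster argued that the adjacent oxygen would stabilize a partial positive charge on C5. It thought that the trifluoromethoxy group would sit right beside the phenyl group if C5 went to C3. The forecaster expected that the trifluoromethoxy-bearing carbon at sulfur path would have the lower barrier.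

To talk about energies, we fix the setting, unless another is named: electronic energy, ωB97M-V/def2-TZVP//B3LYP-D3(BJ)/def2-SVP, the gas phase, with a barrier measured from the separated molecules. On the two barriers, the blind forecast that the trifluoromethoxy-bearing carbon at sulfur path would have the lower barrier does not hold: the barrier in electronic energy above the separated molecules at ωB97M-V/def2-TZVP//B3LYP-D3(BJ)/def2-SVP in the gas phase on the trifluoromethoxy-bearing carbon at carbon path, 11.1 kcal/mol, and that on the trifluoromethoxy-bearing carbon at sulfur path, 11.8 kcal/mol, are about the same.

Now we walk up to each saddle point. On the sulfur side of our fork, the optimised structure has lengths of 2.17 Å for C3-C9 and 2.76 Å for S8-C5 at the transition state of the trifluoromethoxy-bearing carbon at sulfur path. In the calculation, the rival saddle point shows lengths of 2.22 Å for C3-C5 and 2.71 Å for S8-C9 at the transition state of the trifluoromethoxy-bearing carbon at carbon path.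

We come back to the energies with these two structures in view. Setting the two barriers against each other, the barrier in electronic energy above the separated molecules at ωB97M-V/def2-TZVP//B3LYP-D3(BJ)/def2-SVP in the gas phase of the trifluoromethoxy-bearing carbon at sulfur path and that of the trifluoromethoxy-bearing carbon at carbon path lie 0.7 kcal/mol apart, which counts as about the same. The trifluoromethoxy-bearing carbon at carbon path and the trifluoromethoxy-bearing carbon at sulfur path lie too close to name a winner.

What can we say about the saddle points themselves? We start with their place on the path: the transition state is early in both paths. To follow the bonds themselves we need a measure, and the bond orders are of Wiberg's kind, in the IAO basis, at B3LYP-D3(BJ)/def2-SVP. Taking the new bonds as a pair, the mean share of their change in bond order that the two forming bonds have made at the transition state of the trifluoromethoxy-bearing carbon at carbon path, 29%, and that at the transition state of the trifluoromethoxy-bearing carbon at sulfur path, 29%, are about the same. Then we ask how evenly each pair moves: the synchronicity at the transition state of the trifluoromethoxy-bearing carbon at sulfur path, 0.88, is smaller than that at the transition state of the trifluoromethoxy-bearing carbon at carbon path, 0.96. Looking at one saddle point alone, C3-C5 and S8-C9 are about equally far along at the transition state of the trifluoromethoxy-bearing carbon at carbon path.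

We still have the two rings at the bottom of the board. For these products, the reaction energy in electronic energy between the separate, relaxed molecules of the two sides at ωB97M-V/def2-TZVP//B3LYP-D3(BJ)/def2-SVP in the gas phase on the trifluoromethoxy-bearing carbon at sulfur path, -52.1 kcal/mol, is lower than that on the trifluoromethoxy-bearing carbon at carbon path, -50.6 kcal/mol. We finish with one remaining pair of barriers: the barrier in electronic energy above the separated molecules at B3LYP-D3(BJ)/def2-SVP in the gas phase on the trifluoromethoxy-bearing carbon at carbon path, 6.6 kcal/mol, and that on the trifluoromethoxy-bearing carbon at sulfur path, 6.4 kcal/mol, are about the same.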